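`O=[S@@:4]1[CH2:1][CH:9]=[CH:3][CH2:5][O:8]1>>O=[S:4]=[O:8].[CH2:1]=[CH:9][CH:3]=[CH2:5]`

`C[Si](C)(C)C[C:9]1=[CH:3][CH2:5][O:8][S@:4](=O)[CH2:1]1>>C[Si](C)(C)C[C:9]([CH:3]=[CH2:5])=[CH2:1].O=[S:4]=[O:8]`

One class holds both reactions shown: taken from left to right as drawn, either one is a retro-hetero-Diels-Alder loss of sulfur dioxide from a sultine to a diene.

The hydrogen member and the (trimethylsilyl)methyl member share one ring on the left-hand side: a single molecule with a six-membered ring that runs S4, C1, C9, C3, C5, O8 and back to S4, with a further oxygen doubly bonded to S4. The right-hand side of each holds two molecules: sulfur dioxide, which contains S4 and O8, and an open-chain diene, which contains C1, C9, C3 and C5. Two bonds break, C1-S4 and C5-O8. C1-C9 rises to a double bond. C3-C5 rises to a double bond. O8-S4 rises to a double bond. C9-C3 drops to a single bond. The one changed group stands on C9: a hydrogen atom in the hydrogen member, and a (trimethylsilyl)methyl group, attached through its methylene carbon, in the (trimethylsilyl)methyl member. On the left-hand side, C9 is a ring alkene carbon, bonded to C3 and to C1, and C1 is an end of the broken C1-S4. On the right-hand side, the group stands on C9 as an inner carbon of the diene, next to the methylene end C1 and to C3.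

One definition serves both members: right-hand side less left-hand side, taken between the separate, relaxed molecules of the two sides; two reaction energies within 1.0 kcal/mol of each other are too close to call; otherwise the more negative one is named as the lower; the four numbers rest on the structures optimised at B3LYP-D3(BJ)/def2-SVP, on which the harmonic frequencies are computed at the same level; what is compared throughout is the reaction energy at B3LYP-D3(BJ)/def2-SVP in the gas phase; the conditions behind a free energy are an ideal gas at 1 atm for each molecule, and 298.15 K; where one molecule becomes two, vibration is traded for the free motion of a further molecule, and the entropy so gained puts the reaction energy in free energy below the electronic one.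

In electronic energy the hydrogen member shows a reaction energy of 14.4 kcal/mol, the (trimethylsilyl)methyl member one of 19.5 kcal/mol; the difference comes to 5.1 kcal/mol, and the lower value belongs to the hydrogen member.

The hydrogen member's reaction energy in free energy amounts to -1.6 kcal/mol, the (trimethylsilyl)methyl member's to 2.0 kcal/mol; the hydrogen member's reaction energy is the lower of the two, by 3.6 kcal/mol.

Run the (trimethylsilyl)methyl member's reaction forwards and the hydrogen member's backwards, on paper: the energy of that exchange is the (trimethylsilyl)methyl member's reaction energy less the hydrogen member's.

The step from electronic energy to free energy changes the reaction energy of the hydrogen member by -16.0 kcal/mol and that of the (trimethylsilyl)methyl member by -17.5 kcal/mol; the difference reads +5.1 kcal/mol in electronic energy and +3.6 kcal/mol in free energy and so changes by 1.5 kcal/mol.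

Within the class (240 counted pairs from 221 reactions), a reaction energy shifts by 16.3 kcal/mol in the median, a difference by 0.4 kcal/mol (sizes only); eight in ten differences change by 0.7 kcal/mol at most; a lower member can be named in electronic energy in 132 pairs: in free energy the same member is lower in 121, the other in none, and the call is too close in 11; this pair is part of that count.

For one more pair from the class, the difference in free energy can be put equal to the one in electronic energy, a rule that is off by 0.7 kcal/mol or less eight times out of ten; in 121 of the 132 ranked pairs the lower member stays the same; single reaction energies are shifted at least twice as much, 16.3 kcal/mol against 0.4 kcal/mol in the median; the 0.7 kcal/mol reflects how the differences scatter, not how accurate the harmonic treatment is.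

The rule, applied to this pair, misses by 1.5 kcal/mol, outside the 0.7 kcal/mol allowed; the hydrogen member stays the lower member, in electronic energy and in free energy.

How often such an estimate holds was counted on some computed cases of the class; for further cases it may hold less often.

Oxidised sulfur needs a larger basis than def2-SVP. B3LYP-D3(BJ)/def2-SVP puts the electronic reaction energies too high: on the same geometries ωB97M-V/def2-TZVP gives +8.8 kcal/mol for the hydrogen member and +11.3 kcal/mol for the (trimethylsilyl)methyl member. In free energy, by the same corrections as above, they become -7.2 kcal/mol for the hydrogen member and -6.2 kcal/mol for the (trimethylsilyl)methyl member, so there the two reaction energies are too close to rank. In free energy the step for the (trimethylsilyl)methyl member is therefore downhill, not uphill.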